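Which groups sit on or next to the reacting atoms? The step as drawn is `CC[N+:8](=[CH2:1])[CH-:10][C:9](C)=[C:4](C)[CH3:5]>>CC[N:8]([CH3:1])/[CH:10]=[C:9](/C)[C:4](C)=[CH2:5]`.

As drawn, from left to right, this step is a [1,6] shift of hydrogen from a methyl group, cis to the dipole on the far carbon of the vinyl group, to the methylene end of a vinyl azomethine ylide, giving an N-methyl-1-aminodiene.

What stands around the three reacting atoms? H5 starts on C5, one of two methyl groups on C4. A third methyl group sits on C9. The receiving carbon C1 is a methylene group on N8, and N8 also bears an ethyl group.

What is the molecule on the left? It is an open-chain azomethine ylide, neutral overall, with a formal plus charge on N8 and a formal minus charge on C10. The vinyl group on C10 has its double bond between C9 and C4.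

What is the molecule on the right? It is an open-chain aminodiene with no formal charges. C1 has become a methyl group on nitrogen, and C5 has become a methylene end of the diene.

Which bonds are new and which are gone? One bond forms, H5-C1, and one breaks, H5-C5.

What else differs between the two drawings? N8-C1 drops to a single bond, and C4-C9 drops to a single bond. C9-C10 rises to a double bond, and C5-C4 rises to a double bond.

Both reaction energies are differences between the reactant and the product, each at its lowest located minimum, product side less reactant side; the class is one in which one molecule becomes another; the geometries, the harmonic frequencies and the energies all come from one level, B3LYP-D3(BJ)/def2-SVP in the gas phase; 298.15 K, every species an ideal gas at 1 atm; the entropy term means minus the temperature times the entropy of the product side less that of the reactant side, so lost entropy shows as a plus.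

The electronic reaction energy of this step, -22.1 kcal/mol, becomes -20.9 kcal/mol in free energy: the correction amounts to +1.2 kcal/mol.

The entropy term, taken alone, is +0.5 kcal/mol: the number of molecules does not change, so translation stays and most of rotation too; zero-point energy and thermal enthalpy make up the other +0.7 kcal/mol of the correction.

Over 17,607 computed steps of every class in which one molecule becomes another (up to 26 non-hydrogen atoms), the corrections have +0.1 kcal/mol as their median, and four in five of them lie from -1.6 kcal/mol to +3.1 kcal/mol; for any such step of a class not counted here the rule by the count of molecules lets the electronic reaction energy stand as the estimate; margin 3.0 kcal/mol.

Counting this class alone, 127 steps give a median correction of +1.4 kcal/mol, four in five between +0.3 kcal/mol and +2.5 kcal/mol; this step's own correction lies inside that range.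

For a further step of the class: add 1.4 kcal/mol to its electronic reaction energy to obtain the one in free energy; margin 1.1 kcal/mol, which is that range's greatest distance from the median and holds at least four in five of the counted corrections; what the margin covers is the correction's spread, not the error of a reaction energy; 1.1 kcal/mol on a median correction of 1.4 kcal/mol: more than half: what the class adds for a further step is the direction of the correction more than a number.

Worked on this step, the rule by the count of molecules keeps -22.1 kcal/mol; the calculation has -20.9 kcal/mol; the two lie 1.2 kcal/mol apart, inside the count's margin of 3.0 kcal/mol.

The class's rule, worked likewise: -22.1 kcal/mol plus 1.4 kcal/mol gives -20.7 kcal/mol, and that lies 0.2 kcal/mol from the computed -20.9 kcal/mol, inside the class's margin of 1.1 kcal/mol; on this step the class's rule is the closer of the two.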